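`CO/[CH:6]=[CH:2]/[CH:5]=[CH:8]\[CH:7]=[C:3](\OC)[CH3:9]`

Let us start at the board with what the drawing gives us. C6 carries a methoxy group and ends a chain of three double bonds. C3, at the far end of that chain, carries the second methoxy group and the methyl carbon C9. We write the step down: `CO/[CH:6]=[CH:2]/[CH:5]=[CH:8]\[CH:7]=[C:3](\OC)[CH3:9]>>CO[CH2:6]/[CH:2]=[CH:5]\[CH:8]=[CH:7]/[C:3](OC)=[CH2:9]`. Reading across the arrow, H9 leaves C9 and lands on C6, so the H9-C9 bond breaks and the H9-C6 bond forms. Along the chain, C2-C6 drops to a single bond, C5-C2 rises to a double bond, C8-C5 drops to a single bond, C7-C8 rises to a double bond, C3-C7 drops to a single bond and C9-C3 rises to a double bond. The step drawn here, read from left to right, is a [1,7]-sigmatropic hydrogen shift.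

What should this cost? The forecaster pictured the chain twisting into a helix that brings C9 and C6 toward each other. That twist should cost a good deal. The forecaster reasoned that the two methoxy groups would ease the transition state, so the barrier should sit somewhat below that of the same chain without them. For the far end of the path, the forecaster reasoned that the methoxy group on C6 would lose its conjugation with the chain. It thought that the new methylene end at C9 would be a less substituted double bond than the old one. The forecaster concluded that the step should run uphill.

Now we turn to numbers. Unless something else is named, an energy here is an electronic energy at ωB97M-V/def2-TZVP on geometries from B3LYP-D3(BJ)/def2-SVP in the gas phase, and a barrier is counted from the reactant at its lowest located minimum. For the saddle point of this shift, the calculation gives a 36.7 kcal/mol barrier in electronic energy above the reactant at its lowest located minimum at ωB97M-V/def2-TZVP//B3LYP-D3(BJ)/def2-SVP in the gas phase. The blind forecast of 27.0 kcal/mol for the barrier in electronic energy above the reactant at its lowest located minimum at ωB97M-V/def2-TZVP//B3LYP-D3(BJ)/def2-SVP in the gas phase lies 9.7 kcal/mol under the calculated value.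

Where does the count start? From a second starting point we get a 29.7 kcal/mol barrier in electronic energy above the minimum at the reactant end of the path at ωB97M-V/def2-TZVP//B3LYP-D3(BJ)/def2-SVP in the gas phase.

Next we look across methods. Keeping the structures of the saddle point and of the minima on both sides as B3LYP-D3(BJ)/def2-SVP gave them, the barrier in electronic energy above the reactant at its lowest located minimum in the gas phase is 31.2 kcal/mol at B3LYP-D3(BJ)/def2-SVP, 35.1 kcal/mol at M06-2X/6-31G(d), 30.3 kcal/mol at PBE0-D3(BJ)/def2-SVP, 31.5 kcal/mol at PBE0-D3(BJ)/def2-TZVP and 36.7 kcal/mol at ωB97M-V/def2-TZVP. Taking one comparison at a time, in electronic energy in the gas phase, the change from B3LYP-D3(BJ)/def2-SVP to M06-2X/6-31G(d)//B3LYP-D3(BJ)/def2-SVP raises the barrier, counted from the reactant at its lowest located minimum, by 3.9 kcal/mol. Then in electronic energy in the gas phase, the change from B3LYP-D3(BJ)/def2-SVP to PBE0-D3(BJ)/def2-SVP//B3LYP-D3(BJ)/def2-SVP moves the barrier, counted from the reactant at its lowest located minimum, by 0.9 kcal/mol, which counts as about the same. Last in this row, in electronic energy in the gas phase, the change from B3LYP-D3(BJ)/def2-SVP to PBE0-D3(BJ)/def2-TZVP//B3LYP-D3(BJ)/def2-SVP moves the barrier, counted from the reactant at its lowest located minimum, by 0.3 kcal/mol, which counts as about the same.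

Finally, where does the step lead? The step has a reaction energy of 10.5 kcal/mol in electronic energy between the separate, relaxed molecules of the two sides at ωB97M-V/def2-TZVP//B3LYP-D3(BJ)/def2-SVP in the gas phase. The blind forecast of 6.0 kcal/mol for the reaction energy in electronic energy between the separate, relaxed molecules of the two sides at ωB97M-V/def2-TZVP//B3LYP-D3(BJ)/def2-SVP in the gas phase lies 4.5 kcal/mol under the calculated value. The path shows a reaction energy of 10.2 kcal/mol in electronic energy between the minima at the two ends of the path at ωB97M-V/def2-TZVP//B3LYP-D3(BJ)/def2-SVP in the gas phase. The same ends show a reaction energy of 12.2 kcal/mol in electronic energy between the minima at the two ends of the path at B3LYP-D3(BJ)/def2-SVP in the gas phase.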